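`[CH2:1]=[CH2:9].C=N[C:2](=O)[CH2:11]C>>C=N[C:2](=O)[CH2:9][CH2:1][CH2:11]C` is the first reaction. Two bonds form in it, C9-C2 and C1-C11, and one breaks, C11-C2. `C[C:7]#[N:12].C=N[CH:5]=O>>C=N[C:5](=O)/[N:12]=[CH:7]/C` is the second reaction. Two bonds form here as well, C7-H5 and C5-N12, and one breaks, C5-H5.

Ethene, the small molecule of the first reaction, supplies two methylene carbons joined by a double bond. These are C1 and C9. Its partner is an open chain. A methylene group is joined by a double bond to a nitrogen atom, that nitrogen is joined by a single bond to the carbonyl carbon C2, and C2 is joined in turn to an ethyl group, whose methylene carbon is C11 and which ends in a methyl group. C11-C2 breaks, and the ethyl group parts from the carbonyl carbon. The two ends of ethene then enter the gap: C9 bonds to C2 and C1 bonds to C11. C9-C1 drops to a single bond. At the transition state the reacting atoms C1, C9, C2 and C11 form a ring of four atoms, all of them carbon. The product is one open chain of eight heavy atoms. Its carbonyl carbon C2 now bears an unbranched run of four carbons, C9, C1, C11 and the methyl group, where the starting chain had two. The drawn product has no carbon-carbon double bond left; its only double bonds are the one from the methylene group to nitrogen and the carbonyl group. Each of the eleven hydrogens stays on the carbon that bore it. Ethene has in effect been set into the bond between the carbonyl carbon and the ethyl group, an insertion into a carbon-carbon bond.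

Acetonitrile, the small molecule of the second reaction, supplies a methyl group on the carbon C7, and C7 is joined by a triple bond to the nitrogen N12. Its partner again opens with a methylene group joined by a double bond to a nitrogen atom. That nitrogen is joined by a single bond to a formyl group, whose carbon is C5 and whose hydrogen is H5. C5-H5 breaks, and the hydrogen ends up on C7, the carbon of the cyano group. N12 takes the place that the hydrogen left on C5. C7-N12 drops from a triple bond to a double bond. At the transition state the reacting atoms C7, N12, C5 and H5 form a ring of four atoms, three heavy atoms and one hydrogen. The product is one open chain of seven heavy atoms. Its carbonyl carbon C5 now bears no hydrogen and stands between two nitrogen atoms. Each of these nitrogens carries a double bond to a carbon: one to the original methylene group, the other to C7, which now bears the methyl group and the former H5. Five of the six hydrogens stay on the carbons that bore them, and H5 alone changes its carbon. Acetonitrile has in effect been set into the bond between the carbonyl carbon and its hydrogen, an insertion into a carbon-hydrogen bond.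

Read side by side, the two drawings share a plan. In each, a small molecule with a multiple bond meets a chain in which a carbonyl carbon sits on the nitrogen of a methylene group. In each, one single bond at that carbonyl carbon breaks, and the two ends of the multiple bond take up the two fragments. In each, the methylene group, its nitrogen and the carbonyl oxygen pass through unchanged. The two drawings part at the bond that breaks, which joins two carbons in the first reaction and a carbon to a hydrogen in the second. The new bonds are both carbon-carbon bonds in the first reaction; in the second reaction one is a carbon-hydrogen bond and one a carbon-nitrogen bond. Ethene has two like ends and bears nothing but hydrogens, whereas acetonitrile has one carbon end and one nitrogen end, with a methyl group on the carbon. The first product ends with one carbon-nitrogen double bond, the second with two.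

Counted off the two drawings, in the second reaction a hydrogen is among the atoms whose bonds form or break, in the first reaction none is; both start from two molecules and end as one; the two are paired because their electronic barriers lie within 5.0 kcal/mol, their heavy atoms within three, they share no molecule and are not of one class.

All barriers here stand at ωB97M-V/def2-TZVP on geometries from B3LYP-D3(BJ)/def2-SVP in the gas phase; each barrier is counted from the separated molecules. Temperature 298.15 K; zero-point and thermal terms from a frequency calculation at B3LYP-D3(BJ)/def2-SVP.

The barrier of the first reaction, kind by kind, in kcal/mol: 74.8 (electronic energy), 76.1 (with zero-point energy), 74.8 (enthalpy), 88.2 (free energy, harmonic, 1 atm), 85.9 (free energy, low modes after Grimme, 1 M).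

From electronic energy to free energy, the second reaction's barrier in kcal/mol reads 73.0 (electronic energy), 71.8 (zero-point energy added), 70.9 (enthalpy), 83.0 (free energy, harmonic, 1 atm), 81.2 (free energy, low modes after Grimme, 1 M).

Each drawing joins its small molecule to the partner through two new bonds. Moving the standard state from 1 atm to 1 M lowers both free-energy barriers by 1.9 kcal/mol at 298.15 K (RT ln 24.46): in each reaction two molecules become one saddle point. What is left of the last step once the standard state is set aside, -0.4 in the first reaction and +0.1 kcal/mol in the second, is the low modes' treatment after Grimme.

The first reaction's barrier is the higher in both: by 1.8 kcal/mol in electronic energy and by 4.7 kcal/mol in free energy (low modes after Grimme, 1 M), a gap wider by 2.9 kcal/mol. Step by step, the first reaction's barrier less the second's changes by +2.5 with zero-point energy, by -0.4 on the way to enthalpy, by +1.3 on the way to free energy and by -0.5 kcal/mol in the last step: together +2.9 kcal/mol, from +1.8 kcal/mol in electronic energy to +4.7 kcal/mol in free energy (low modes after Grimme, 1 M); a plus raises the first reaction's barrier against the second's. Of the four steps zero-point energy moves the gap most; in 57 of every 100 pairs of this kind (a hydrogen at the changing bonds in one reaction alone; both from two molecules to one) drawn as this one is, computed alike, in which one step leads at all, the same step leads. Zero-point energy shifts the second reaction's barrier by -1.2 and the first reaction's by +1.3 kcal/mol; 2.5 kcal/mol lies between the two steps, and the lower one is the second reaction's.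

In the second reaction C5-H5 sits at the formyl end of the molecule, where the carbonyl carbon carries its one hydrogen. Above 2,500 cm-1 the first reaction has eleven modes in the two separate molecules and eleven at the saddle point, the second six and five; in both the first count equals the number of bonds to hydrogen atoms; in the second reaction one bond to hydrogen breaks, C5-H5, and one such mode is missing at the saddle point; in the first reaction none breaks and none is missing.

Every hydrogen in the two drawings sits on a carbon atom. The modes above 2,500 cm-1 move the first reaction's barrier by +0.2 and the second's by -4.2 kcal/mol: the second reaction's part is the lower by 4.4 kcal/mol; all other modes together move the first's by +1.1 and the second's by +3.0 kcal/mol.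

The pair at hand sets an insertion into a carbon-carbon bond beside an insertion into a carbon-hydrogen bond. In this pair, as in 67 of 100 of its kind, the lower zero-point step is that of the reaction with a hydrogen among the atoms whose bonds form or break; here every pair of the kind is counted, whichever step leads, and only the two zero-point steps are compared. In the second reaction one stretch of a bond to hydrogen, a mode above 2,500 cm-1, is there in the two separate molecules and not at the saddle point: that of the bond that breaks; its zero-point energy comes off the barrier; of the 4.4 kcal/mol that the modes above 2,500 cm-1 put between the two zero-point steps, all other modes together take back 1.9 kcal/mol.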